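Look at the reactant, `CC(=O)[c:2]1[cH:9][cH:5][cH:4][c:6]([O:12][CH2:11][CH:3]=[CH2:8])[cH:13]1`, and read off what sits where. You have a six-membered carbon ring. C6 carries the ether oxygen O12, and O12 is joined to the allyl chain C11, C3, C8, with the double bond drawn at the far end of the chain. C2 carries the acetyl group. C13 lies between C2 and C6. C4 is the ring neighbour of C6 on the other side, and it bears only a hydrogen.

Now the product, `CC(=O)[C:2]1=[CH:13][C:6](=[O:12])[C@H:4]([CH2:8][CH:3]=[CH2:11])[CH:5]=[CH:9]1`. What has to happen? C4-C8 forms, and O12-C11 breaks. C6-O12 rises to a double bond, so a ketone stands where the ether was. In the chain, C11-C3 rises to a double bond and C3-C8 drops to a single bond. C4 ends up with four single bonds, one of them to the allyl chain. The atoms O12, C11, C3, C8, C4 and C6 close a six-membered ring at the transition state, and its shape is a chair.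

What would you say from the structures alone? A forecaster who saw no number reasoned as follows. It reasoned that the acetyl group would make C4 a poorer partner for the new bond, but that the same group should steady the ring as the ether bond loosens. The forecaster judged that these two effects would roughly cancel, and it thought that the barrier should be an ordinary one for an allyl aryl ether. The forecaster argued that the carbon-oxygen bond should be the weaker one and would stretch before the carbon-carbon bond develops. The forecaster assumed that the dienone would lie well above the reactant, so it expected a late transition state. It expected a single barrier and no intermediate.

Now walk the path with me. Two conventions before we start: bond orders are Wiberg bond orders in the IAO basis, and energies are given in electronic energy at B3LYP-D3(BJ)/def2-SVP in the gas phase, unless something else is named, and a barrier is counted from the minimum at the reactant end of the path.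

Keep your eye on the two bonds that tie the allyl chain to the rest of the molecule, one at each end of the chain. Near the top of the climb, 51% into the stretch of the path in which the bonds change, the electronic energy at B3LYP-D3(BJ)/def2-SVP in the gas phase stands at 34.4 kcal/mol above the minimum at the reactant end of the path; C4-C8 is 2.23 Å long (bond order 0.33), O12-C11 is 2.09 Å long (0.33).

How high is the top itself? The saddle point stands for a 34.5 kcal/mol barrier in electronic energy above the minimum at the reactant end of the path at B3LYP-D3(BJ)/def2-SVP in the gas phase. A second functional on the same geometry makes it a 40.2 kcal/mol barrier in electronic energy above the minimum at the reactant end of the path at ωB97M-V/def2-TZVP//B3LYP-D3(BJ)/def2-SVP in the gas phase. On the height, the blind forecast of 32.0 kcal/mol for the barrier in electronic energy above the minimum at the reactant end of the path at B3LYP-D3(BJ)/def2-SVP in the gas phase came out 2.5 kcal/mol too low.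

Where on the path does that top lie? The transition state comes at 55% of the stretch of the path in which the bonds change. The blind forecast that the transition state would be late does not hold: judged by how far the bond changes have come, the transition state is central.

Do the two bonds keep pace with each other? As for the sequence, the forecast that O12-C11 would change before C4-C8 along the path holds: along the path C4-C8 lags behind O12-C11.

Now go on to the product end and look at the same two distances again, with C8 close to C4. There, 96% into the stretch of the path in which the bonds change, the electronic energy at B3LYP-D3(BJ)/def2-SVP in the gas phase stands at 20.9 kcal/mol above the minimum at the reactant end of the path; C4-C8 is 1.66 Å long (bond order 0.86), O12-C11 is 2.48 Å long (0.05).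

Is there any stop on the way between the two ends? Regarding the shape of the profile, the blind forecast that the path would run in one stage holds: the path runs in one stage.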